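`c1c(Cl)ccc(c1)N(C)[C:3]([c:5]1c(C)o[n:6][c:9]1-[c:2]1[cH:8]ccc[c:7]1[CH3:10])=[O:1]`

A benzene ring and an isoxazole ring are joined by the single bond C2-C9. The isoxazole also carries a methyl group on the carbon next to its ring oxygen, and at C5 an amide whose nitrogen holds a methyl group and a para-chlorophenyl ring. The molecule is drawn here: `c1c(Cl)ccc(c1)N(C)[C:3]([c:5]1c(C)o[n:6][c:9]1-[c:2]1[cH:8]ccc[c:7]1[CH3:10])=[O:1]`. The motion is a turn about C2-C9, the moving part. No bond forms or breaks: this is the passage of two linked aromatic rings through one plane. Around C2-C9, C8 bears a hydrogen, C7 bears a methyl group, N6 is bare and C5 bears an acyl carbon. Going through the plane brings C7 past N6 and C8 past C5. The source of both energies and geometries is a neural network potential, OrbMol v2.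

The forecaster compared the ortho regions of the rings and found them very unequal, with a methyl group and a hydrogen on one side and a bare nitrogen and a bulky amide on the other. In the chosen flat form the forecaster saw the large groups on opposite sides, so that the methyl on C7 met only N6, at little cost and perhaps with a weak attraction between its hydrogens and the lone pair. The main strain was placed at H8 facing C3, and the forecaster reasoned that the amide could turn almost perpendicular to the isoxazole, putting O1 and the amide nitrogen above and below the plane, so that H8 met mainly C3. The wide exterior angles of the isoxazole ring were taken as further relief, and flattening was thought to recover some conjugation between the rings. What remained of the cost was traced to the contact of the hydrogen with the amide, the contact of the methyl with the nitrogen, and the loss of any favourable stacking between the amide and the tolyl ring at the start. The forecaster therefore judged the barrier modest, below that of the opposite passage, where the methyl would have to pass the amide. For the starting form, the ortho methyl and the neighbouring amide were thought to hold the rings well twisted, though short of perpendicular.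

The potential approximates ωB97M-V/def2-TZVPD. C2-C9 keeps the value 1.48 Å from start to end. Barriers start from the starting form, as gas-phase electronic energy. The passage takes a climb of 8.4 kcal/mol to the saddle point. The path was followed from one initial conformer. For the barrier the forecast came to 5.5 kcal/mol, 2.9 kcal/mol too low. The end minus the start is 0.4 kcal/mol, too little to call one the lower.

How far do the rings come into line at the summit? At the top of the barrier the angle between the two ring planes comes to 19°; it is about 45° in the starting form and about 50° in the final form. On the twist at the start the forecaster offered 60°, which is about 15° too wide. The dihedral angle C7-C2-C9-C5 is 160° at the top of the barrier. The angle C7-C2-C9 is 122° in the starting form, 123° at the top of the barrier and 122° in the final form.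

The contacts on the two edges can now be taken in turn. On the edge where C7 faces N6, the closest contact at the top of the barrier is H10···N6 at 2.54 Å. Where C8 passes C5, the nearest approach is H8···C3 at 2.39 Å. The group joined through C5-C3 turns as well. A second flat form, C7 beside C5, was left out.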